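`C[C@@H:5]1[C:6](=O)[CH2:7][CH2:1]1`

Two ring bonds have to go: C5-C1 breaks and C7-C6 breaks. That is all it takes to cut `C[C@@H:5]1[C:6](=O)[CH2:7][CH2:1]1` into two pieces, `C[CH:5]=[C:6]=O` and `[CH2:7]=[CH2:1]`. The starting ketone is a ring of four carbons, with a methyl group on C5 and the carbonyl oxygen on C6. The two bonds to be cut lie across the ring from each other. The two ring bonds that stay change their character: C5-C6 rises to a double bond in the ketene, and C1-C7 rises to a double bond in the ethylene. At the saddle point the reacting atoms C5, C6, C7 and C1 form a ring of four atoms.

For somebody who wants to use such a result, the practical questions are plain. How high is the barrier for this cleavage? What does the reaction energy come to? And how does the number for the barrier depend on the level that is asked?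

The saddle point and the minima on both sides were each optimised once, and the other levels were evaluated as single points on those structures. A word on conventions: the level is B3LYP-D3(BJ)/def2-SVP in the gas phase and the energies are given in electronic energy, unless something else is named; a barrier is counted from the minimum at the reactant end of the path.

For the barrier, on the geometries optimised at B3LYP-D3(BJ)/def2-SVP, the saddle point's and those of the minima on both sides, the barrier in electronic energy above the minimum at the reactant end of the path in the gas phase comes to 51.0 kcal/mol at B3LYP-D3(BJ)/def2-SVP, 53.0 kcal/mol at M06-2X/def2-TZVP and 55.5 kcal/mol at ωB97M-V/def2-TZVP.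

Now the reaction energies, in the same order of levels. From the ketone to the ketene and ethylene the calculation finds a 28.0 kcal/mol reaction energy in electronic energy between the minima at the two ends of the path at B3LYP-D3(BJ)/def2-SVP in the gas phase. The next level in line yields a 26.2 kcal/mol reaction energy in electronic energy between the minima at the two ends of the path at M06-2X/def2-TZVP//B3LYP-D3(BJ)/def2-SVP in the gas phase. The third entry is a 28.4 kcal/mol reaction energy in electronic energy between the minima at the two ends of the path at ωB97M-V/def2-TZVP//B3LYP-D3(BJ)/def2-SVP in the gas phase.

That leaves the shifts of the barrier against the level of the geometry. Going from B3LYP-D3(BJ)/def2-SVP to M06-2X/def2-TZVP//B3LYP-D3(BJ)/def2-SVP, in electronic energy in the gas phase, raises the barrier, counted from the minimum at the reactant end of the path, by 1.9 kcal/mol. Going from B3LYP-D3(BJ)/def2-SVP to ωB97M-V/def2-TZVP//B3LYP-D3(BJ)/def2-SVP, in electronic energy in the gas phase, raises the barrier, counted from the minimum at the reactant end of the path, by 4.5 kcal/mol.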